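At the reactant end there are two separate molecules, `C=CC[N+:1](=[CH2:9])[O-:7]` and `C[C:4](C)=[CH2:2]`. In the first, N1 carries a formal positive charge, is drawn with a double bond to the methylene carbon C9, and holds the negatively charged O7 as well as an allyl group. In the second, the methylene carbon C2 is doubly bonded to C4, and C4 carries two methyl groups.

What has to change to reach `C=CC[N:1]1[CH2:9][C:4](C)(C)[CH2:2][O:7]1`? The product is a ring of five atoms as drawn: N1, C9, C4, C2 and O7. Two bonds form, namely C9-C4 and O7-C2. C9-N1 drops to a single bond, and C4-C2 drops to a single bond as well. The formal charges on N1 and O7 are gone in the product. The allyl group on N1 and the two methyl groups on C4 are carried through unchanged.

The five reacting atoms form a ring of five at the transition state. Three questions stay open. How does the path run between its two ends, in one go or with a stop on the way? Where on that path does the transition state lie? How high is it?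

On the course of the path, the path has a single stage.

To follow the two new bonds a measure is needed, for the bonds and for the energy. For the bonds, the bond orders are of Wiberg's kind, in the IAO basis and the charges are IAO charges. For the energies, what follows is electronic energy at B3LYP-D3(BJ)/def2-SVP in the gas phase wherever nothing else is named, with each barrier counted from the complex of the two partners.

Where do the four ends C9, C4, O7 and C2 stand near the start of the stretch? The things to look at are the two gaps that will become bonds, and the energy that goes with them. The calculation finds that at 3% of the stretch of the path in which the bonds change the electronic energy at B3LYP-D3(BJ)/def2-SVP in the gas phase is 7.2 kcal/mol above the complex of the two partners, with C9-C4 at 2.71 Å (bond order 0.05), O7-C2 at 2.53 Å (0.06).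

The next thing to look at is the top of the path. The same two distances and their bond orders are the quantities to read there, beside the position of the summit itself.

Where is the summit? In the calculation, the transition state lies at 48% of the stretch of the path in which the bonds change. At that place the two gaps and the energy can be read again: at 48% of the stretch of the path in which the bonds change the electronic energy at B3LYP-D3(BJ)/def2-SVP in the gas phase is 17.8 kcal/mol above the complex of the two partners, with C9-C4 at 2.15 Å (bond order 0.40), O7-C2 at 2.13 Å (0.36).

How does this position compare with the progress of the bond changes? Here judged by how far the bond changes have come, the transition state is early.

At what place has each new bond come halfway? For the carbon-carbon bond, C9-C4 is half changed at 54% of the stretch of the path in which the bonds change. For the carbon-oxygen bond, O7-C2 is half changed at 58% of that stretch.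

How high is the climb? The path's own summit corresponds to a 17.8 kcal/mol barrier in electronic energy above the complex of the two partners at B3LYP-D3(BJ)/def2-SVP in the gas phase. On the same geometries, the second computed value is a 20.9 kcal/mol barrier in electronic energy above the complex of the two partners at ωB97M-V/def2-TZVP//B3LYP-D3(BJ)/def2-SVP in the gas phase.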